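`CO[C:3](=[CH2:6])[N-:1][N+:7]#[C:2]c1cccnc1`

Start with what sits where. C2, the carbon at one end of the triple bond to N7, carries a pyridine ring. C3 carries a methoxy group and is double-bonded to C6, a bare methylene end. Between them stand N1, with a formal negative charge, and N7, with a formal positive one, which makes an open chain running C2, N7, N1, C3, C6.

The step as drawn: `CO[C:3](=[CH2:6])[N-:1][N+:7]#[C:2]c1cccnc1>>CO[C:3]1=[N:1][N:7]=[C:2](c2cccnc2)[CH2:6]1`

The two ends of the chain are joined on the right, so C2-C6 forms and a five-membered ring closes. N1-C3 rises to a double bond, C3-C6 drops to a single bond, and C2-N7 is drawn triple on the left and double on the right. The methoxy group and the pyridine ring stay on their carbons.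

As drawn, from left to right, this step is a 1,5-electrocyclisation of an N-vinyl nitrile imine.

The saddle point and the minima on both sides were optimised at B3LYP-D3(BJ)/def2-SVP, and every other level here is a single point on those structures. Open points for my later self: how high is the barrier at each level, what does the reaction energy come to at each, and by how much does each barrier differ from the value at the geometry's own level?

Here the level is B3LYP-D3(BJ)/def2-SVP in the gas phase, energies are told in electronic energy and a barrier is measured from the reactant at its lowest located minimum, save where something else is named. On that footing the calculation gives a 15.2 kcal/mol barrier in electronic energy above the reactant at its lowest located minimum at B3LYP-D3(BJ)/def2-SVP in the gas phase.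

Two levels form a pair, one functional on two basis sets. The first of the pair gives a 14.9 kcal/mol barrier in electronic energy above the reactant at its lowest located minimum at ωB97X-D/def2-SVP//B3LYP-D3(BJ)/def2-SVP in the gas phase. Its partner gives a 13.2 kcal/mol barrier in electronic energy above the reactant at its lowest located minimum at ωB97X-D/6-311+G(d,p)//B3LYP-D3(BJ)/def2-SVP in the gas phase. Next in my sequence stands an 11.9 kcal/mol barrier in electronic energy above the reactant at its lowest located minimum at ωB97M-V/def2-TZVP//B3LYP-D3(BJ)/def2-SVP in the gas phase. Two other functionals close the round, one with a 15.5 kcal/mol barrier in electronic energy above the reactant at its lowest located minimum at M06-2X/6-311+G(d,p)//B3LYP-D3(BJ)/def2-SVP in the gas phase. The other comes out with a 14.4 kcal/mol barrier in electronic energy above the reactant at its lowest located minimum at PBE0-D3(BJ)/def2-TZVP//B3LYP-D3(BJ)/def2-SVP in the gas phase.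

Now the reaction energies, in that order. The geometry's own level has a reaction energy that comes to -44.5 kcal/mol in electronic energy between the reactant and the product, each at its lowest located minimum at B3LYP-D3(BJ)/def2-SVP in the gas phase. The pair opens with a reaction energy that comes to -53.2 kcal/mol in electronic energy between the reactant and the product, each at its lowest located minimum at ωB97X-D/def2-SVP//B3LYP-D3(BJ)/def2-SVP in the gas phase. Its second member has a reaction energy that comes to -54.8 kcal/mol in electronic energy between the reactant and the product, each at its lowest located minimum at ωB97X-D/6-311+G(d,p)//B3LYP-D3(BJ)/def2-SVP in the gas phase. After those stands a reaction energy that comes to -56.6 kcal/mol in electronic energy between the reactant and the product, each at its lowest located minimum at ωB97M-V/def2-TZVP//B3LYP-D3(BJ)/def2-SVP in the gas phase. The round goes on with a reaction energy that comes to -52.2 kcal/mol in electronic energy between the reactant and the product, each at its lowest located minimum at M06-2X/6-311+G(d,p)//B3LYP-D3(BJ)/def2-SVP in the gas phase. It closes with a reaction energy that comes to -50.5 kcal/mol in electronic energy between the reactant and the product, each at its lowest located minimum at PBE0-D3(BJ)/def2-TZVP//B3LYP-D3(BJ)/def2-SVP in the gas phase.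

Last come the shifts of the barrier against the geometry's own level, taken in the sequence used above. For the first of the pair, in electronic energy in the gas phase, the change from B3LYP-D3(BJ)/def2-SVP to ωB97X-D/def2-SVP//B3LYP-D3(BJ)/def2-SVP moves the barrier, counted from the reactant at its lowest located minimum, by 0.3 kcal/mol: the two values count as about the same. For its partner, in electronic energy in the gas phase, the change from B3LYP-D3(BJ)/def2-SVP to ωB97X-D/6-311+G(d,p)//B3LYP-D3(BJ)/def2-SVP lowers the barrier, counted from the reactant at its lowest located minimum, by 2.0 kcal/mol. The next entry in my notes: in electronic energy in the gas phase, the change from B3LYP-D3(BJ)/def2-SVP to ωB97M-V/def2-TZVP//B3LYP-D3(BJ)/def2-SVP lowers the barrier, counted from the reactant at its lowest located minimum, by 3.3 kcal/mol. Of the two closing functionals, one gives this shift: in electronic energy in the gas phase, the change from B3LYP-D3(BJ)/def2-SVP to M06-2X/6-311+G(d,p)//B3LYP-D3(BJ)/def2-SVP moves the barrier, counted from the reactant at its lowest located minimum, by 0.3 kcal/mol: the two values count as about the same. And for the other one, in electronic energy in the gas phase, the change from B3LYP-D3(BJ)/def2-SVP to PBE0-D3(BJ)/def2-TZVP//B3LYP-D3(BJ)/def2-SVP moves the barrier, counted from the reactant at its lowest located minimum, by 0.8 kcal/mol: the two values count as about the same.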